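Which bonds form and which break, between which named atoms, in the step `C[C:4](c1ccccc1)=[CH2:9].FC(F)(F)[C:8](=[O:5])[O:3][OH:6]>>C[C@:4]1(c2ccccc2)[CH2:9][O:6]1.FC(F)(F)[C:8]([OH:5])=[O:3]`?

C4 of the alkene `[CH2:9]=[C:4](C)c1ccccc1` carries a methyl group, a phenyl group and no hydrogen, and its double-bond partner C9 is a methylene end with two hydrogens. In the peracid `[O:5]=[C:8]([O:3][OH:6])C(F)(F)F`, O6 carries H6 and is joined to O3; O3 is joined to C8, and C8 carries the trifluoromethyl group and the doubly bonded O5.

As drawn, from left to right, this step is an epoxidation of an alkene by a peracid (the Prilezhaev reaction).

The product side holds two molecules as well: the epoxide `C[C@:4]1(c2ccccc2)[CH2:9][O:6]1`, with a ring of three atoms, C4, C9 and O6, and trifluoroacetic acid `[O:3]=[C:8]([OH:5])C(F)(F)F`. The peroxide bond O6-O3 breaks, and O6 passes from O3 to the two alkene carbons. C9-O6 and C4-O6 form as new bonds, and C9-C4 drops to a single bond. Of the three peracid oxygens, O6 is the one that ends in the epoxide, bridging C4 and C9, while O3 and O5 remain on C8 in the acid. H6 passes from O6 to O5: O6-H6 breaks and H6-O5 forms as a new bond. At C8 the two oxygens change roles: the O3-C8 bond rises to a double bond, and the C8-O5 bond drops to a single bond. In the epoxide, C4 carries the methyl group, the phenyl group, C9 and O6, four different neighbours, and the drawing gives this centre one definite configuration.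

The geometries come from B3LYP-D3(BJ)/def2-SVP and stay the same at both levels; the comparison is of electronic energies in the gas phase; reaction energies are differences between the separate, relaxed molecules of the two sides. From B3LYP-D3(BJ)/def2-SVP to ωB97M-V/def2-TZVP this step's reaction energy goes from -52.0 kcal/mol to -54.0 kcal/mol; the shift is -2.0 kcal/mol. For this class (503 counted steps), the shift has a median of -2.0 kcal/mol, eight of ten from -2.8 kcal/mol to -1.4 kcal/mol; this step is among those counted and lies inside that span. On a further step of the class, take 2.0 kcal/mol off the value at B3LYP-D3(BJ)/def2-SVP, and the result estimates its reaction energy at ωB97M-V/def2-TZVP, usually to within 0.8 kcal/mol (how far the span above reaches from its median); that margin is on the change of level alone. Worked on this step, -52.0 kcal/mol less 2.0 kcal/mol makes -54.0 kcal/mol: the value at ωB97M-V/def2-TZVP, to the tenth.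

How often such an estimate holds was counted on some computed cases of the class; for further cases it may hold less often.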